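What stands on the reacting atoms in `CC(C)[N-:5]/[N+:6](C)=[N:3]/C.C[CH:1]=[CH2:2]>>CC(C)[N:5]1[N:6](C)[N:3](C)[C@H:1](C)[CH2:2]1`? The isopropyl group sits on N5, which bears the formal negative charge. The central N6, with its formal positive charge, carries a methyl group, and N3 at the other end of the chain carries a methyl group too. On the alkene, C1 bears a methyl group and C2 is a methylene end. As drawn, from left to right, this step is a 1,3-dipolar cycloaddition of an azimine to an alkene. The new bonds are N3-C1 and N5-C2, so a ring of five atoms closes through N5, N6, N3, C1 and C2. N3-N6 and C1-C2 each drop to a single bond.

How high a climb should that take? The forecaster reasoned that the three nitrogens and their alkyl groups would make a strong donor and that propene would be a weak acceptor. It expected only a fair orbital match. The groups on N5 and N3 should add some cost at the forming bonds, and the methyl group on C1 should add a little more. As for the overall change, the forecaster reasoned that the release of the dipole's charge separation would favour the product. Lone-pair repulsions along the nitrogen chain and eclipsing of the substituents should stand against it, and the balance should be clearly downhill.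

A sceptic first asks what any such number counts. Unless something else is named, an energy here is an electronic energy at ωB97M-V/def2-TZVP on geometries from B3LYP-D3(BJ)/def2-SVP in the gas phase and a barrier is counted from the separated molecules. On that convention the calculation arrives at a barrier that comes to 20.0 kcal/mol above the separated molecules, in electronic energy at ωB97M-V/def2-TZVP//B3LYP-D3(BJ)/def2-SVP in the gas phase. The blind forecast of 16.0 kcal/mol for the barrier in electronic energy above the separated molecules at ωB97M-V/def2-TZVP//B3LYP-D3(BJ)/def2-SVP in the gas phase proved 4.0 kcal/mol too low.

What has to be known beyond the bare electronic energy? Zero-point energy comes first, with a barrier that comes to 21.8 kcal/mol above the separated molecules, in electronic energy with zero-point energy at ωB97M-V/def2-TZVP//B3LYP-D3(BJ)/def2-SVP in the gas phase. Enthalpy is the next question, and its answer is a barrier that comes to 20.9 kcal/mol above the separated molecules, in enthalpy at ωB97M-V/def2-TZVP//B3LYP-D3(BJ)/def2-SVP in the gas phase. The free energy of activation is the difference in Gibbs energy between the saddle point and the chosen starting state. Here the calculation has a barrier that comes to 35.0 kcal/mol above the separated molecules, in free energy (harmonic, 1 atm) at ωB97M-V/def2-TZVP//B3LYP-D3(BJ)/def2-SVP in the gas phase. And the treatment of the low modes? It gives a barrier that comes to 35.1 kcal/mol above the separated molecules, in free energy (low modes after Grimme, 1 atm) at ωB97M-V/def2-TZVP//B3LYP-D3(BJ)/def2-SVP in the gas phase. What of the standard state? The molar choice gives a barrier that comes to 33.1 kcal/mol above the separated molecules, in free energy (harmonic, 1 M) at ωB97M-V/def2-TZVP//B3LYP-D3(BJ)/def2-SVP in the gas phase. Combined with the low modes after Grimme, it gives a barrier that comes to 33.2 kcal/mol above the separated molecules, in free energy (low modes after Grimme, 1 M) at ωB97M-V/def2-TZVP//B3LYP-D3(BJ)/def2-SVP in the gas phase.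

Where does the count begin? The calculation also reaches a barrier that comes to 24.6 kcal/mol above the complex of the two partners, in electronic energy at ωB97M-V/def2-TZVP//B3LYP-D3(BJ)/def2-SVP in the gas phase. Free energy from the same complex gives a barrier that comes to 29.4 kcal/mol above the complex of the two partners, in free energy (harmonic, 1 atm) at ωB97M-V/def2-TZVP//B3LYP-D3(BJ)/def2-SVP in the gas phase.

Where does the step lead? The path ends with a reaction energy that comes to -26.0 kcal/mol between the minima at the two ends of the path, in electronic energy at ωB97M-V/def2-TZVP//B3LYP-D3(BJ)/def2-SVP in the gas phase. The geometry level gives a reaction energy that comes to -21.3 kcal/mol between the minima at the two ends of the path, in electronic energy at B3LYP-D3(BJ)/def2-SVP in the gas phase. The separated species give a reaction energy that comes to -35.6 kcal/mol between the separate, relaxed molecules of the two sides, in electronic energy at ωB97M-V/def2-TZVP//B3LYP-D3(BJ)/def2-SVP in the gas phase. The blind forecast of -31.0 kcal/mol for the reaction energy in electronic energy between the separate, relaxed molecules of the two sides at ωB97M-V/def2-TZVP//B3LYP-D3(BJ)/def2-SVP in the gas phase proved 4.6 kcal/mol too high. The path computed for this step runs through the endo saddle point.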